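Which bonds have to be made and broken in `[CH:2]#[N+:3][CH2-:1].CC(C)/[CH:7]=[CH:9]/[N+](=O)[O-]>>CC(C)[C@H:7]1[CH2:1][N:3]=[CH:2][C@@H:9]1[N+](=O)[O-]`, and between which labelled atoms?

The step drawn here, read from left to right, is a 1,3-dipolar cycloaddition of a nitrile ylide to an alkene.

Two bonds form: C2-C9 and C1-C7. Nothing is drawn as breaking outright, and C9-C7 drops to a single bond. Now take the molecules one at a time. On the left stands the nitrile ylide, a chain of three heavy atoms. C2 carries one hydrogen and a triple bond to N3, N3 bears the formal positive charge, and C1 is a methylene end with the formal negative charge. Its partner is an alkene with a double bond between C7 and C9. C7 bears an isopropyl group and one hydrogen, C9 bears a nitro group and one hydrogen, and the two groups are drawn trans across the double bond. On the right stands a single molecule, a five-membered ring of four carbons and one nitrogen. In this ring C1 is a methylene between C7 and N3, and the formal charges of N3 and C1 are gone. N3 and C2, joined by a triple bond in the ylide, share a double bond here. C7 and C9 are both drawn as stereocentres.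

The geometries come from B3LYP-D3(BJ)/def2-SVP and stay the same at both levels; a reaction energy is the difference between the separate, relaxed molecules of the two sides; the comparison is of electronic energies in the gas phase. The reaction energy of this step is -69.3 kcal/mol at B3LYP-D3(BJ)/def2-SVP, -63.8 kcal/mol at B3LYP-D3(BJ)/def2-TZVP; the shift is +5.5 kcal/mol. Within the class, over 262 counted steps, the shift has a median of +4.9 kcal/mol, eight of ten from +4.1 kcal/mol to +5.8 kcal/mol; this step is among those counted and lies inside that span. With a further step of this class in hand, the estimate of the reaction energy at B3LYP-D3(BJ)/def2-TZVP is the value at B3LYP-D3(BJ)/def2-SVP plus 4.9 kcal/mol, with a margin of 0.9 kcal/mol (how far that span reaches from its median); what the margin covers is the shift's spread among the counted steps, not the error of either level. Worked on this step, -69.3 kcal/mol plus 4.9 kcal/mol makes -64.4 kcal/mol; the calculation at B3LYP-D3(BJ)/def2-TZVP has -63.8 kcal/mol, a gap of 0.6 kcal/mol, inside the margin. On the same geometries the more reliable ωB97M-V/def2-TZVP gives this step a reaction energy of -75.5 kcal/mol.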